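As drawn, the reactant `C[O:9][CH:8](C)[NH:1][N:7](C)N` carries its reacting atoms in a chain. O9 bears a methyl group and is bonded to C8. C8 bears a methyl group and a hydrogen and is bonded to N1. N1 carries one hydrogen and is bonded to N7, which in turn bears a methyl group and an amino group. In the product `C[O:9][NH:1][CH:8](C)[N:7](C)N` the two middle atoms have changed places: O9 is bonded to N1, N1 to C8, and C8 to N7. Four bonds therefore change. C8-N7 forms and N1-O9 forms, while C8-O9 breaks and N7-N1 breaks. The four reacting atoms make up a ring of four at the saddle point, and all four bonds are drawn single on both sides.

What would one expect of such an exchange from the structures alone? The forecaster reasoned that an exchange of single bonds around four centres should find poor orbital overlap, and it expected a high barrier for that reason. On the two breaking bonds, the forecaster argued that the lone pair of N1 could feed into the orbital emptying on C8, so that loss of O9 should be comparatively easy. The forecaster thought that the amino group on N7 might help N7 as the nitrogen-nitrogen bond loosens, but it judged nitrogen to be the poorer leaving group from nitrogen. The carbon-oxygen bond was therefore expected to be stretched further than the nitrogen-nitrogen bond, and to be the one whose bond order would have fallen further.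

The geometry of the saddle point comes next. The calculation places C8-N7 at 1.66 Å and N1-O9 at 2.22 Å and C8-O9 at 2.22 Å and N7-N1 at 1.66 Å at the transition state. On the breaking carbon-oxygen bond: the forecast of 2.05 Å for C8-O9 is 0.17 Å shorter than the calculated value. On the breaking nitrogen-nitrogen bond: the forecast of 1.85 Å for N7-N1 is 0.19 Å longer than the calculated value.

Distances alone do not say how much of each bond remains, and a second measure is needed; here bond orders are Wiberg bond orders in the IAO basis and charges are IAO charges, at B3LYP-D3(BJ)/def2-SVP on the data set's geometries. The calculation gives C8-O9 with a bond order of 0.16 at the transition state and N7-N1 with a bond order of 0.69. Expressed as shares of the change between reactant and product, C8-O9 has made 85% of its change in bond order, and N7-N1 has made 32% of its change in bond order. On these two breaking bonds: the blind forecast that C8-O9 would be further along than N7-N1 at the transition state holds: at the transition state, N7-N1 is less advanced than C8-O9. The forming bonds differ as well: the bond order of N1-O9 at the transition state, 0.19, is smaller than that of C8-N7, 0.64. In shares, C8-N7 has made 65% of its change in bond order at the transition state, and N1-O9 has made 18% of its change in bond order. How is charge distributed over the methoxy oxygen and the carbon it was bonded to in the reactant? The calculation finds -0.69 e on O9 at the transition state and 0.19 e on C8. Over the whole ring, the four forming and breaking bonds have made 50% of their change in bond order on average, and the transition state is central.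

Only now does the question of height arise. For what follows, the level is B3LYP-D3/TZVP in the gas phase and the energies are given in electronic energy, unless something else is named; a barrier is counted from the reactant as the data set optimised it on its own. The RGD1 data set gives the energies, at B3LYP-D3/TZVP; ours, on the set's geometries, are the bond orders and charges, at B3LYP-D3(BJ)/def2-SVP; the set assigned the saddle point to this reaction with a trained classifier, and it reports no path followed from it at a DFT level. The calculation gives a barrier of 88.2 kcal/mol in electronic energy at B3LYP-D3/TZVP in the gas phase (above the reactant as the data set optimised it on its own). On the height of the barrier: the blind forecast of 52.0 kcal/mol for the barrier in electronic energy at B3LYP-D3/TZVP in the gas phase (above the reactant as the data set optimised it on its own) lies 36.2 kcal/mol under the calculated value. The comparison of the two sides comes out as a reaction energy of 13.9 kcal/mol in electronic energy at B3LYP-D3/TZVP in the gas phase (between the molecules of the two sides, each as the data set optimised it on its own). For the back reaction the calculation gives a reverse barrier of 74.3 kcal/mol in electronic energy at B3LYP-D3/TZVP in the gas phase (above the product as the data set optimised it on its own).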